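I start with the drawing: `O=C1CC[N+:1](=[CH2:6])[N-:9]1.C/[CH:4]=[N:5]/C>>C[C@H:4]1[CH2:6][N:1]2CCC(=O)[N:9]2[N:5]1C`. In `[CH2:6]=[N+:1]1CCC(=O)[N-:9]1` a five-membered ring holds a carbonyl group and two methylene groups. N1 carries the positive formal charge and the exocyclic methylene carbon C6. N9 carries the negative formal charge and is bonded to the carbonyl carbon. In `C/[CH:4]=[N:5]/C` C4 bears a methyl group and a hydrogen, and N5 bears a methyl group. Now I commit to the bonds. Two bonds form: C6-C4 and N9-N5. C6-N1 drops to a single bond. C4-N5 drops to a single bond too. In `C[C@H:4]1[CH2:6][N:1]2CCC(=O)[N:9]2[N:5]1C` the new ring is closed through C4, C6, N1, N9 and N5, and it shares the N1-N9 edge with the old ring. As drawn, from left to right, this step is a 1,3-dipolar cycloaddition of an azomethine imine to an imine. This way round is computed here as a rival to the other one; whether partners of these two kinds take it in an experiment is not said here. The saddle point I am looking at is the endo one.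

Now my questions. How high is this saddle point? Is that one number or several? What happens to it when I change the kind of energy, and what happens when I change the level?

I need a convention before any energy: what follows is electronic energy at ωB97M-V/def2-TZVP on geometries from B3LYP-D3(BJ)/def2-SVP in the gas phase wherever nothing else is named, with each barrier counted from the separated molecules. On that footing the saddle point carries a 20.1 kcal/mol barrier in electronic energy above the separated molecules at ωB97M-V/def2-TZVP//B3LYP-D3(BJ)/def2-SVP in the gas phase.

I go through the kinds of energy in turn. Zero-point energy is my next stop, and I write down a 21.9 kcal/mol barrier in electronic energy with zero-point energy above the separated molecules at ωB97M-V/def2-TZVP//B3LYP-D3(BJ)/def2-SVP in the gas phase. For enthalpy I note a 21.1 kcal/mol barrier in enthalpy above the separated molecules at ωB97M-V/def2-TZVP//B3LYP-D3(BJ)/def2-SVP in the gas phase. The free energy of activation is the difference in Gibbs energy between the saddle point and the separated reactants in their standard state, the quantity that enters the rate of a step. The harmonic treatment brings me to a 35.2 kcal/mol barrier in free energy (harmonic, 1 atm) above the separated molecules at ωB97M-V/def2-TZVP//B3LYP-D3(BJ)/def2-SVP in the gas phase. With the low modes handled after Grimme, I have a 35.4 kcal/mol barrier in free energy (low modes after Grimme, 1 atm) above the separated molecules at ωB97M-V/def2-TZVP//B3LYP-D3(BJ)/def2-SVP in the gas phase. I switch the standard state next, and the harmonic treatment yields a 33.3 kcal/mol barrier in free energy (harmonic, 1 M) above the separated molecules at ωB97M-V/def2-TZVP//B3LYP-D3(BJ)/def2-SVP in the gas phase. The Grimme treatment of the low modes in that same standard state yields a 33.5 kcal/mol barrier in free energy (low modes after Grimme, 1 M) above the separated molecules at ωB97M-V/def2-TZVP//B3LYP-D3(BJ)/def2-SVP in the gas phase.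

Now I keep the geometries and turn to the level. With the saddle point and the minima on both sides kept as optimised at B3LYP-D3(BJ)/def2-SVP, the barrier in electronic energy above the separated molecules in the gas phase comes to 14.1 kcal/mol at B3LYP-D3(BJ)/def2-SVP, 22.3 kcal/mol at B3LYP/6-31G(d), 20.0 kcal/mol at B3LYP-D3(BJ)/def2-TZVP and 20.1 kcal/mol at ωB97M-V/def2-TZVP. Next I measure the single points against the geometry's own level. First, set against B3LYP-D3(BJ)/def2-SVP, B3LYP/6-31G(d)//B3LYP-D3(BJ)/def2-SVP raises the barrier, counted from the separated molecules, by 8.2 kcal/mol, both in electronic energy in the gas phase. Second, set against B3LYP-D3(BJ)/def2-SVP, B3LYP-D3(BJ)/def2-TZVP//B3LYP-D3(BJ)/def2-SVP raises the barrier, counted from the separated molecules, by 5.9 kcal/mol, both in electronic energy in the gas phase.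

Where does the step lead? I find a reaction energy in electronic energy between the minima at the two ends of the path at B3LYP-D3(BJ)/def2-SVP in the gas phase that comes to -3.4 kcal/mol. I close on a reaction energy in electronic energy between the minima at the two ends of the path at ωB97M-V/def2-TZVP//B3LYP-D3(BJ)/def2-SVP in the gas phase that comes to -7.6 kcal/mol.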